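At the saddle point of `CC(=O)[CH:8]=[N+:4]=[N-:9].C/[CH:5]=[CH:7]/[N+](=O)[O-]>>CC(=O)[C@@H:8]1[N:4]=[N:9][C@@H:5](C)[C@@H:7]1[N+](=O)[O-]` the bonds change within a ring of five atoms: C8, N4 and N9 from the diazo ketone, C5 and C7 from the nitroalkene. In the transition state, the carbonyl group of the diazo ketone is s-trans to the reacting C8-N4 double bond.

The structures on the left side set the task. In the diazo ketone `CC(=O)[CH:8]=[N+:4]=[N-:9]`, C8 carries one hydrogen and an acetyl group, and a double bond joins it to N4. N4 bears a formal positive charge and is joined by another double bond to the terminal N9, which bears a formal negative charge. So the chain C8, N4, N9 has a carbon at one end and a nitrogen at the other. In the nitroalkene `C/[CH:5]=[CH:7]/[N+](=O)[O-]`, a trans double bond joins C5 and C7; C5 carries the methyl group, C7 carries the nitro group, and each of them carries one hydrogen.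

Each end of the chain has to bond to one carbon of that double bond, and the drawn product says which: C8 is bonded to C7, the carbon with the nitro group, and N9 is bonded to C5, the carbon with the methyl group. Two new bonds therefore appear, C8-C7 and N9-C5, and the ring closes. C8-N4 drops to a single bond, and C7-C5 drops to a single bond. N4-N9 is drawn as a double bond on both sides of the arrow, and in the product N4 and N9 carry no formal charge.

The product `CC(=O)[C@@H:8]1[N:4]=[N:9][C@@H:5](C)[C@@H:7]1[N+](=O)[O-]` is a five-membered ring of three carbons and two adjacent nitrogens, with the acetyl group on C8, the nitro group on C7 and the methyl group on C5. These three ring carbons are each drawn with a defined configuration. How high is the barrier to this ring closure?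

Energies are electronic, at B3LYP-D3(BJ)/def2-SVP; the barrier is counted from the complex of the two partners; each number in a solvent rests on single points at the gas-phase geometries and is set against the gas phase; 0.5 kcal/mol or less counts as about the same. For this step the calculation finds a barrier of 21.3 kcal/mol in the gas phase. C7 keeps the nitro group and C5 keeps the methyl group across the step. The conductor-like model raises the barrier by 0.4 kcal/mol in acetonitrile and raises it by 0.2 kcal/mol in toluene: both count as about the same as in the gas phase. The carbon C8 keeps its acetyl group and its hydrogen across the step. SMD raises the barrier by 0.2 kcal/mol in acetonitrile and raises it by 0.4 kcal/mol in toluene: both count as about the same as in the gas phase. For each solvent the two continuum models, the conductor-like one and SMD, give barriers within 0.5 kcal/mol of each other. The charges are IAO charges. The labelled atoms are the chain C8, N4, N9 of the diazo unit and the alkene carbons C5 and C7, and at them C8-C7 and N9-C5 form and C8-N4 and C7-C5 drop to single bonds. At the transition state the labelled atoms bear 0.23 e less charge, signs aside, than at the reactant end of the path. Take 100 steps computed alike whose labelled atoms bear over 0.10 e less charge, signs aside, at the transition state: acetonitrile in the conductor-like model lowers the barrier in 31 of them, leaves it about the same in 36 and raises it in 33; this step is among the 36 with about the same barrier; in SMD acetonitrile leaves this step's barrier about the same.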